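Look at `C=[C:4](C/[CH:2]=[CH:8]\N)[CH:9]=O>>C=[C:4]1C[CH:2]1[CH:8](N)[CH:9]=O`: C4-C2 forms, C9-C8 forms, C4-C9 breaks, and C8-C2 drops to a single bond. Steps of two public data sets, computed anew, with the same pattern of forming, breaking and order-changing bonds between the same elements make up its class.

What is the starting molecule? It is an open chain of carbon atoms with an amino group at one end and a formyl group on a branch. C4 carries three carbon neighbours: a terminal methylene group joined to it by a double bond, the formyl carbon C9, and a methylene link that leads on to C2. C2 and C8 share a carbon-carbon double bond. Each of these two atoms bears one hydrogen; C2 also bears the methylene link, and C8 bears the amino group. C9 bears one hydrogen and its oxygen. Neither structure carries a formal charge, and reactant and product are isomers.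

Which atoms take part? Four of them: C4, C2, C8 and C9. At the saddle point these reacting atoms form a ring of four atoms.

Where does the formyl group end up? It stands on C4 in the reactant and on C8 in the product. What else is new in the product? A three-membered ring made of C4, C2 and the methylene link, with the terminal methylene group on C4 now outside the ring. C2 bears one hydrogen and C8 as its substituent, and C8 bears the amino group, one hydrogen and the formyl group. What stays untouched? The nitrogen has the same neighbours on both sides, the carbon-oxygen double bond stands in both structures, and every hydrogen stays on its carbon or nitrogen.

On geometries from B3LYP-D3(BJ)/def2-SVP throughout: electronic energies in the gas phase, with barriers from the minimum at the reactant end of the path. This step's barrier is 79.5 kcal/mol at B3LYP/def2-SVP and 79.3 kcal/mol at B3LYP-D3(BJ)/def2-SVP: it moves by -0.2 kcal/mol. Eight of ten of the 256 steps of its class computed alike show a move between -1.8 kcal/mol and +0.2 kcal/mol, with a median of -0.5 kcal/mol: this step lies inside that span. The class's median move, -0.5 kcal/mol, is small: what counts on a next step of this class computed alike is the allowance: the barrier at B3LYP/def2-SVP with the median added came within 1.3 kcal/mol of the barrier at B3LYP-D3(BJ)/def2-SVP in eight of ten or more of these steps. For this step too the sum came within the allowance: 79.0 kcal/mol, 0.3 kcal/mol from its barrier at B3LYP-D3(BJ)/def2-SVP; with nothing added the two barriers lie 0.2 kcal/mol apart; this step is one of the 256 steps counted.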